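I look at the drawing first: `COC(OC)[c:4]1[n:9][n:3][cH:8][n:11][n:5]1.[CH:2]#[CH:6]>>COC(OC)[C@@:4]12[N:9]=[N:3][C@@H:8]([N:11]=[N:5]1)[CH:6]=[CH:2]2`. C4 carries the dimethoxymethyl group. C8 carries a hydrogen. The ring has six atoms, four nitrogens and two carbons. Two nitrogens link C4 to C8 on each side of the ring. C2 and C6 are the two ends of the triple bond, each with one hydrogen.

The step drawn here, read from left to right, is a Diels-Alder reaction of an azine with an alkyne.

I read the changes off the drawing. Two bonds form: C4-C2 and C8-C6. C2-C6 drops to a double bond. C4-N5, C4-N9, N3-C8 and N11-C8 drop to single bonds. N5-N11 and N9-N3 rise to double bonds. C2 and C6 end up as a two-carbon bridge between C4 and C8.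

Now the questions. How high is the saddle point above the start? Does that figure change with the kind of energy? Does it change with the level of theory on the same geometries?

I need a convention before any energy. Unless something else is named, barriers are counted from the separated molecules and given in electronic energy, in the gas phase, at ωB97M-V/def2-TZVP//B3LYP-D3(BJ)/def2-SVP. With that fixed, the step has a barrier of 15.1 kcal/mol at ωB97M-V/def2-TZVP//B3LYP-D3(BJ)/def2-SVP in the gas phase, in electronic energy, above the separated molecules.

I move on through the kinds of energy, one at a time. Zero-point energy comes in next, and the step now has a barrier of 16.5 kcal/mol at ωB97M-V/def2-TZVP//B3LYP-D3(BJ)/def2-SVP in the gas phase, in electronic energy with zero-point energy, above the separated molecules. At B3LYP-D3(BJ)/def2-SVP in the gas phase, electronic energy with zero-point energy in place of electronic energy raises the barrier, counted from the separated molecules, by 1.4 kcal/mol.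

Enthalpy is my next stop. The enthalpy of activation is the difference in enthalpy between the saddle point and the separated molecules. Here the calculation gives a barrier of 15.2 kcal/mol at ωB97M-V/def2-TZVP//B3LYP-D3(BJ)/def2-SVP in the gas phase, in enthalpy, above the separated molecules. At B3LYP-D3(BJ)/def2-SVP in the gas phase, enthalpy in place of electronic energy moves the barrier, counted from the separated molecules, by 0.1 kcal/mol: the two values count as about the same.

Free energy is next, and the harmonic treatment gives a barrier of 27.8 kcal/mol at ωB97M-V/def2-TZVP//B3LYP-D3(BJ)/def2-SVP in the gas phase, in free energy (harmonic, 1 atm), above the separated molecules. At B3LYP-D3(BJ)/def2-SVP in the gas phase, free energy (harmonic, 1 atm) in place of electronic energy raises the barrier, counted from the separated molecules, by 12.7 kcal/mol. I change the treatment of the low modes and arrive at a barrier of 27.6 kcal/mol at ωB97M-V/def2-TZVP//B3LYP-D3(BJ)/def2-SVP in the gas phase, in free energy (low modes after Grimme, 1 atm), above the separated molecules. Next I change the standard state. The harmonic treatment then gives a barrier of 25.9 kcal/mol at ωB97M-V/def2-TZVP//B3LYP-D3(BJ)/def2-SVP in the gas phase, in free energy (harmonic, 1 M), above the separated molecules. The treatment of the low modes after Grimme gives a barrier of 25.7 kcal/mol at ωB97M-V/def2-TZVP//B3LYP-D3(BJ)/def2-SVP in the gas phase, in free energy (low modes after Grimme, 1 M), above the separated molecules.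

I keep the geometries as they are. With the saddle point and the minima on both sides kept as optimised at B3LYP-D3(BJ)/def2-SVP, the barrier in electronic energy above the separated molecules in the gas phase comes to 10.6 kcal/mol at B3LYP-D3(BJ)/def2-SVP, 10.4 kcal/mol at M06-2X/6-31G(d), 14.6 kcal/mol at M06-2X/def2-TZVP, 14.2 kcal/mol at ωB97X-D/def2-SVP and 15.1 kcal/mol at ωB97M-V/def2-TZVP. I take the shifts against the geometry's own level in turn. First, with B3LYP-D3(BJ)/def2-SVP as the reference, M06-2X/6-31G(d)//B3LYP-D3(BJ)/def2-SVP moves the barrier, counted from the separated molecules, by no more than 0.2 kcal/mol, in electronic energy in the gas phase: the two values count as about the same. Then, with B3LYP-D3(BJ)/def2-SVP as the reference, M06-2X/def2-TZVP//B3LYP-D3(BJ)/def2-SVP gives a barrier, counted from the separated molecules, that is 4.0 kcal/mol higher, in electronic energy in the gas phase. Last, with B3LYP-D3(BJ)/def2-SVP as the reference, ωB97X-D/def2-SVP//B3LYP-D3(BJ)/def2-SVP gives a barrier, counted from the separated molecules, that is 3.6 kcal/mol higher, in electronic energy in the gas phase.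

One question remains: where does the step lead? The step has a -39.0 kcal/mol reaction energy at ωB97M-V/def2-TZVP//B3LYP-D3(BJ)/def2-SVP in the gas phase, in electronic energy, between the minima at the two ends of the path. It also has a -38.0 kcal/mol reaction energy at B3LYP-D3(BJ)/def2-SVP in the gas phase, in electronic energy, between the minima at the two ends of the path.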